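What can the drawing settle on its own? The step is `C[N+:6]([B-:5](F)(F)[CH2:9][C:8](c1cc(F)cc(F)c1)=[CH2:7])=[CH2:3]>>C[N:6]([B:5](F)F)[CH2:3][CH2:7][C:8](c1cc(F)cc(F)c1)=[CH2:9]`. On the left, B5 carries two fluorines and a formal negative charge, and it is bonded to N6 and to the methylene carbon C9. N6 carries a methyl group, a formal positive charge and a double bond to the methylene carbon C3. C9 is joined to C8, and C8 bears a phenyl ring with two fluorines and a double bond to the terminal methylene carbon C7. On the right both formal charges are gone, and the same phenyl ring still stands on C8. Read across the arrow, C7-C3 forms and C9-B5 breaks. C8-C9 rises to a double bond, while C7-C8 and N6-C3 each drop to a single bond. Walking round from C3 through N6, B5, C9 and C8 to C7 and back to C3 gives a closed loop of six atoms. The step drawn here, read from left to right, is a transfer of the allyl group from boron to the imine carbon within the adduct of an allylborane with an imine, over a ring of six, giving an aminoborane. At the saddle point, in the calculation, that ring is a chair.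

The drawing stops there. It carries no energy, and three things remain to be known. How high is the saddle point? From which point is that height counted? And what becomes of the figure when the level changes on the same geometries?

Nothing can be quoted until the convention is fixed. The setting, unless another is named: electronic energy, ωB97M-V/def2-TZVP//B3LYP-D3(BJ)/def2-SVP, the gas phase, with a barrier measured from the reactant at its lowest located minimum. The climb to the saddle point comes out as a barrier of 9.5 kcal/mol at ωB97M-V/def2-TZVP//B3LYP-D3(BJ)/def2-SVP in the gas phase, in electronic energy, above the reactant at its lowest located minimum.

A sceptic asks next what happens to the figure when the zero moves. The path itself starts from a minimum at its reactant end, and that minimum is a starting point of its own. Counted from it, the step has a barrier of 8.4 kcal/mol at ωB97M-V/def2-TZVP//B3LYP-D3(BJ)/def2-SVP in the gas phase, in electronic energy, above the minimum at the reactant end of the path.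

The next doubt concerns the method. On the geometries optimised at B3LYP-D3(BJ)/def2-SVP, the saddle point's and those of the minima on both sides, the barrier in electronic energy above the reactant at its lowest located minimum in the gas phase comes to 5.2 kcal/mol at B3LYP-D3(BJ)/def2-SVP, 4.9 kcal/mol at B3LYP/6-31G(d), 3.6 kcal/mol at PBE0-D3(BJ)/def2-SVP, 9.2 kcal/mol at ωB97X-D/def2-TZVP and 9.5 kcal/mol at ωB97M-V/def2-TZVP. That leaves the gap between each level and the level of the geometries themselves, taken one at a time. With B3LYP-D3(BJ)/def2-SVP as the reference, B3LYP/6-31G(d)//B3LYP-D3(BJ)/def2-SVP moves the barrier, counted from the reactant at its lowest located minimum, by no more than 0.3 kcal/mol, in electronic energy in the gas phase: the two values count as about the same. For the second comparison, with B3LYP-D3(BJ)/def2-SVP as the reference, PBE0-D3(BJ)/def2-SVP//B3LYP-D3(BJ)/def2-SVP gives a barrier, counted from the reactant at its lowest located minimum, that is 1.6 kcal/mol lower, in electronic energy in the gas phase. For the third, with B3LYP-D3(BJ)/def2-SVP as the reference, ωB97X-D/def2-TZVP//B3LYP-D3(BJ)/def2-SVP gives a barrier, counted from the reactant at its lowest located minimum, that is 4.0 kcal/mol higher, in electronic energy in the gas phase.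

One question remains: where does the step lead? The step has a -24.0 kcal/mol reaction energy at B3LYP-D3(BJ)/def2-SVP in the gas phase, in electronic energy, between the minima at the two ends of the path. It also has a -24.7 kcal/mol reaction energy at ωB97M-V/def2-TZVP//B3LYP-D3(BJ)/def2-SVP in the gas phase, in electronic energy, between the minima at the two ends of the path.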